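`C[Si-:5](C)[S@H+:2]C1(c2cccc(Cl)c2)CC1>>C[SiH:5](C)[S:2]C1(c2cccc(Cl)c2)CC1`

`C[Si-:5](C)[S@H+:2]C1(C2CC2)CC1>>C[SiH:5](C)[S:2]C1(C2CC2)CC1`

The two reactions drawn here belong to one class: read from left to right, each is a shift of a hydrogen from sulfur to silicon in the Lewis adduct of a silylene with a single thiol molecule, the second half of the insertion into the S-H bond, computed in the gas phase.

The two structures differ at a single place: the group on the cyclopropane carbon that carries sulfur. In the 3-chlorophenyl member this group is a benzene ring with chlorine at the position meta to the bond that joins it to the cyclopropane carbon; in the cyclopropyl member it is a second cyclopropane ring, joined through one of its carbons. The rest of the two drawings is identical. Each reactant has a silicon atom, Si5, with two methyl groups and a formal negative charge, bonded to a sulfur atom, S2, with a formal positive charge. S2 also carries the hydrogen H2 and the cyclopropane carbon. In both members the Si5-H2 bond forms and the S2-H2 bond breaks, in the same step. The changed group is attached to neither of these reacting atoms: it stands on the carbon next to S2, and that carbon forms and breaks no bond as drawn. Each product is a neutral molecule with no formal charges: Si5 holds two methyl groups, the former H2 and S2, and S2 holds Si5 and the cyclopropane carbon.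

For either member a barrier is the height above the reactant at its lowest located minimum; every barrier below is computed at B3LYP-D3(BJ)/def2-SVP in the gas phase; gaps of 1.0 kcal/mol or less are left uncalled; the geometries come from B3LYP-D3(BJ)/def2-SVP for both kinds of energy, the harmonic frequencies from the same level; for the free energies every molecule counts as an ideal gas at 1 atm and 298.15 K. In electronic energy the calculation gives 10.5 kcal/mol for the 3-chlorophenyl member and 10.9 kcal/mol for the cyclopropyl member; the gap, 0.4 kcal/mol, is too close to call. In free energy one finds a barrier of 7.5 kcal/mol for the 3-chlorophenyl member and of 8.9 kcal/mol for the cyclopropyl member; the gap is 1.4 kcal/mol, and the lower barrier is the 3-chlorophenyl member's. The barriers move by -3.0 kcal/mol for the 3-chlorophenyl member and by -2.0 kcal/mol for the cyclopropyl member between electronic energy and free energy; the gap between the two, counted as the cyclopropyl member's barrier less the 3-chlorophenyl member's, changes from +0.4 kcal/mol to +1.4 kcal/mol, by 1.0 kcal/mol. Over 157 counted pairs, made of 136 reactions of this class, the median size of a barrier's move is 2.2 kcal/mol, that of a gap's move 0.3 kcal/mol; 0.8 kcal/mol or less is the move of eight gaps in ten; 58 of the pairs have a gap that is called in electronic energy: in free energy the order is kept in 45 of these, turned round in none and too close to call in 13; the class's count takes in this pair too. If a further pair of this class is in question, the estimate of the gap in free energy is the gap in electronic energy, to within 0.8 kcal/mol in eight cases of ten; a single barrier is another matter: its median move, 2.2 kcal/mol, is at least twice the gap's, 0.3 kcal/mol; what is counted is what the change of the kind of energy does to a pair's gap, not the error of the harmonic treatment. With 1.0 kcal/mol, the move of this pair's gap lies beyond the allowance of 0.8 kcal/mol; in electronic energy the two are too close to call; in free energy the 3-chlorophenyl member has the lower barrier.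

How often such an estimate holds was counted on some computed cases of the class; for further cases it may hold less often.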